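In `C[c:9]1nc[cH:3][n:2][n:6]1.COc1cccc([C:7]#[CH:5])c1>>COc1cccc(-[c:7]2[cH:3]cn[c:9](C)[cH:5]2)c1.[N:2]#[N:6]`, the bonds to be made are C9-C5 and C3-C7, and the bonds to be broken are C9-N6 and N2-C3. Here partner A is `C[c:9]1nc[cH:3][n:2][n:6]1`, which bears N2, C3, N6 and C9, and partner B is `[CH:5]#[C:7]c1cccc(OC)c1`, which bears C5 and C7. Partner A is a six-membered ring holding three nitrogen atoms. Two of these, N2 and N6, stand next to each other, and this pair leaves partner A as dinitrogen. A methyl group sits on C9 and a hydrogen on C3. In partner B the triple bond joins C5, which bears a hydrogen, to C7, which bears the methoxyphenyl ring. In the product C3 is bonded to C7 and C9 to C5. The product ring is again six-membered, now with one nitrogen atom.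

As drawn, from left to right, this step is a Diels-Alder reaction of a triazine or pyridazine with an alkyne in which dinitrogen leaves in the same kinetic step. From the saddle point the path followed at this level leads down to the aromatic ring and dinitrogen and passes the bicyclic adduct's geometry without stopping at a minimum.

To follow these bonds along the path, by bond order is meant the Wiberg bond order in the IAO basis, by charge the IAO charge, at B3LYP-D3(BJ)/def2-SVP. The drawing leaves several things open. How long are the forming and breaking bonds at the saddle point? Do the four bonds change at one pace, or does one end of partner B bind sooner than the other? Where between the two ends of the path does the saddle point lie?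

The optimised saddle point has lengths of 2.06 Å for C9-C5 and 2.27 Å for C3-C7 and 1.40 Å for C9-N6 and 1.37 Å for N2-C3 at the transition state. The two ring bonds begin from a C9-N6 distance of 1.34 Å at the reactant end of the path and an N2-C3 distance of 1.33 Å. On the forming side, C9-C5 stands at 29% of its change in bond order at the transition state, and C3-C7 stands at 21% of its change in bond order. On the breaking side, C9-N6 stands at 18% of its change in bond order, and N2-C3 stands at 15% of its change in bond order. Along the path C9-N6 lags behind C9-C5, and along the path C3-C7 changes before N2-C3. The path runs in two stages through a single transition state, with no minimum between them. The calculation assigns a synchronicity of 0.86 at the transition state. The four forming and breaking bonds have made 21% of their change in bond order on average at the transition state, and the transition state is early.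

How high does this saddle point stand? Unless something else is named, barriers are counted from the complex of the two partners and given in electronic energy, in the gas phase, at ωB97M-V/def2-TZVP//B3LYP-D3(BJ)/def2-SVP. In the calculation, keeping the structures of the saddle point and of the minima on both sides as B3LYP-D3(BJ)/def2-SVP gave them, the barrier in electronic energy above the complex of the two partners in the gas phase is 30.6 kcal/mol at B3LYP-D3(BJ)/def2-SVP, 26.4 kcal/mol at PBE0-D3(BJ)/def2-SVP, 26.1 kcal/mol at PBE0-D3(BJ)/def2-TZVP, 33.4 kcal/mol at ωB97X-D/def2-SVP and 31.3 kcal/mol at ωB97M-V/def2-TZVP.

What does it cost to bend each partner into the shape it has at the saddle point? The electronic distortion energy of partner A at B3LYP-D3(BJ)/def2-SVP in the gas phase, 23.2 kcal/mol, is larger than that of partner B, 13.1 kcal/mol. Once brought together, the two partners show an electronic interaction energy of -16.6 kcal/mol between the two distorted partners at the transition state at B3LYP-D3(BJ)/def2-SVP in the gas phase.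

Where does the step end? The path closes with a -93.7 kcal/mol reaction energy at ωB97M-V/def2-TZVP//B3LYP-D3(BJ)/def2-SVP in the gas phase, in electronic energy, between the minima at the two ends of the path.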